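`c1ccc(O[C:8]([S:6][CH2:3][CH:4]=[CH2:5])=[CH2:7])cc1`

C7-C5 has to form and S6-C3 has to break in `c1ccc(O[C:8]([S:6][CH2:3][CH:4]=[CH2:5])=[CH2:7])cc1>>c1ccc(O[C:8](=[S:6])[CH2:7][CH2:5][CH:4]=[CH2:3])cc1`. The step drawn here, read from left to right, is a Claisen-type [3,3]-sigmatropic rearrangement of an allyl vinyl or allyl aryl ether, sulfide or amine.

The reactant `[CH2:5]=[CH:4][CH2:3][S:6][C:8](=[CH2:7])Oc1ccccc1` has a single sulfur atom, S6, and that sulfur holds two carbon arms. One arm is the allyl group: C3 is the methylene on sulfur, C4 bears one hydrogen, and C5 is the methylene end of the C4-C5 double bond. The other arm is the vinyl group: C8 is the carbon on sulfur, and C7 is the methylene end of the C7-C8 double bond. C8 bears no hydrogen. Its third substituent is a phenoxy group, joined through oxygen. The allyl arm has no substituent, and C7 has none either.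

Besides the bond that forms and the bond that breaks, four other bonds change order. C7-C8 drops to a single bond, and C4-C5 drops to a single bond. C8-S6 rises to a double bond, and C3-C4 rises to a double bond. The phenoxy group stands on C8 on both sides of the arrow, and its oxygen and phenyl ring are in none of these changes. At the saddle point, the reacting atoms S6, C3, C4, C5, C7 and C8 form a ring of six atoms, with a chair shape.

The product `[CH2:3]=[CH:4][CH2:5][CH2:7][C:8](=[S:6])Oc1ccccc1` has a new carbon chain of five atoms, running C8, C7, C5, C4, C3. C8 now bears the carbon-sulfur double bond to S6 beside the phenoxy group, S6 is bound to C8 alone, C7 and C5 are linked methylenes, and C3 is the methylene end of a new terminal double bond to C4.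

On geometries from B3LYP-D3(BJ)/def2-SVP throughout: electronic energies in the gas phase, with barriers from the reactant at its lowest located minimum. The barrier of this step: 17.8 kcal/mol at B3LYP-D3(BJ)/def2-SVP; 18.9 kcal/mol at B3LYP-D3(BJ)/def2-TZVP; the move, +1.1 kcal/mol. The 2,091 steps of its class computed alike show -1.3 kcal/mol in the median for that change, eight of ten between -2.2 kcal/mol and -0.1 kcal/mol: this step lies over the upper end of that span. A next step of this class computed alike: its barrier at B3LYP-D3(BJ)/def2-SVP plus the class's median, give or take 1.2 kcal/mol, is what to expect at B3LYP-D3(BJ)/def2-TZVP: it held in eight of ten or more of these steps. On this step itself 17.8 kcal/mol with the median added gives 16.5 kcal/mol, 2.4 kcal/mol from the 18.9 kcal/mol at B3LYP-D3(BJ)/def2-TZVP: outside that allowance.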